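Look at what is drawn: `CC(C)C[CH2:3][C:4][N:8](C)C>>CC(C)C/[CH:3]=[CH:4]\[N:8](C)C`. On the left, C4 has two heavy neighbours, C3 and N8, and N8 carries two methyl groups. C3 carries an isobutyl group and two hydrogens, one of them named H3. As drawn, from left to right, this step is a 1,2-shift of hydrogen in a singlet carbene.

So which bonds have to change? H3-C4 forms and H3-C3 breaks. On the right C3-C4 is drawn double, so C3-C4 rises to a double bond. C4-N8 is drawn single on both sides. Take three questions along with you. Where does H3 stand at the transition state? How far has each bond come there? And how high is the climb?

Begin with the geometry. You start from H3-C3 measuring 1.11 Å at the reactant end of the path. The saddle point shows lengths of 1.31 Å for H3-C4 and 1.35 Å for H3-C3 at the transition state. The path ends with H3-C4 measuring 1.10 Å at the product end of the path.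

Now, how far has each bond come? For this question, the charges are IAO charges and the bond orders are of Wiberg's kind, in the IAO basis, at B3LYP-D3(BJ)/def2-SVP. You find H3-C4 with a bond order of 0.46 at the transition state and H3-C3 with a bond order of 0.44. In terms of progress, H3-C4 has made 48% of its change in bond order, and H3-C3 has made 53% of its change in bond order. On average the two forming and breaking bonds stand at 50% of their change in bond order, and the saddle point is central.

What about the two bonds between the heavy atoms? The saddle point has C3-C4 with a bond order of 1.43 at the transition state and C4-N8 with a bond order of 1.33. Along the path the bonds change in one stage.

Does the charge on the moving hydrogen change on its way across? The calculation has 0.09 e on H3 at the reactant end of the path and 0.21 e on H3 at the transition state. For the carbon that takes it up, the pair is -0.20 e on C4 at the reactant end of the path and -0.24 e on C4 at the transition state.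

Now to the climb itself. For all the energies here, the level is ωB97M-V/def2-TZVP//B3LYP-D3(BJ)/def2-SVP in the gas phase, the energies are given in electronic energy and a barrier is counted from the reactant at its lowest located minimum, unless something else is named. The step costs a barrier of 33.1 kcal/mol at ωB97M-V/def2-TZVP//B3LYP-D3(BJ)/def2-SVP in the gas phase, in electronic energy, above the reactant at its lowest located minimum. And where does it end? The calculation arrives at a reaction energy of -27.6 kcal/mol at ωB97M-V/def2-TZVP//B3LYP-D3(BJ)/def2-SVP in the gas phase, in electronic energy, between the reactant and the product, each at its lowest located minimum.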